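Two bonds have to be made in `FC(F)(F)[C:7]#[N+:1][O-:5].COC(=O)[C:4](F)=[CH2:2]>>COC(=O)[C@@:4]1(F)[C:7](C(F)(F)F)=[N:1][O:5][CH2:2]1`: C7-C4 and O5-C2. No bond as drawn has to be broken outright. Two multiple bonds are cut back instead: C7-N1 starts as a triple bond and ends as a double bond, and C4-C2 drops to a single bond.

Take the partners one at a time. The nitrile oxide `[O-:5][N+:1]#[C:7]C(F)(F)F` offers a three-atom unit, C7, N1 and O5, with a positive formal charge on N1 and a negative one on O5. The trifluoromethyl group sits on C7. The alkene `[CH2:2]=[C:4](F)C(=O)OC` is an acrylate ester with a fluorine on C4. That same carbon carries the methyl ester group, and C2 is the methylene end, with two hydrogens.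

Now read the product, `COC(=O)[C@:4]1(F)[CH2:2][O:5][N:1]=[C:7]1C(F)(F)F`. The two ends of the three-atom unit have joined the two alkene carbons: C7 is bonded to C4, and O5 is bonded to C2. Walk round the new ring from C4 to C7, N1, O5, C2 and back to C4, and you count five ring atoms, an isoxazoline. N1 and O5 are still joined, and the drawing has lost both formal charges. The two hydrogens stay on C2, and the fluorine, the ester group and the trifluoromethyl group keep their own bonds as drawn. C4 now carries four different substituents: fluorine, the ester group, C7 and C2. Neither partner has a stereocentre, so this one is new, and one mirror form is drawn. At the transition state the calculation has the reacting atoms in a ring of five atoms, and the ester carbonyl group is s-cis to the reacting C4-C2 double bond.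

No structure was relaxed in a solvent: each number there rests on single points at the gas-phase geometries and is set against the gas phase; energies are electronic, at B3LYP-D3(BJ)/def2-SVP, the barrier counted from the complex of the two partners; 0.5 kcal/mol or less counts as about the same. The calculation gives this step a barrier of 15.9 kcal/mol in the gas phase. In acetonitrile the conductor-like model raises the barrier by 0.4 kcal/mol and SMD raises it by 0.4 kcal/mol: both count as about the same as in the gas phase. In toluene the conductor-like model raises the barrier by 0.2 kcal/mol and SMD raises it by 0.6 kcal/mol: the first counts as about the same as in the gas phase. In the conductor-like model the barrier comes out about the same in acetonitrile and in toluene: 0.2 kcal/mol apart. By charge is meant the IAO charge. The labelled atoms are C7, N1 and O5 of the nitrile oxide and C4 and C2 of the alkene: C7-C4 and O5-C2 form, C7-N1 goes from a triple to a double bond, and C4-C2 drops to a single bond. At the transition state the labelled atoms bear 0.25 e less charge, signs aside, than at the reactant end of the path. In every 100 steps computed alike whose labelled atoms bear over 0.10 e less charge, signs aside, at the transition state, acetonitrile in the conductor-like model lowers the barrier in 31, raises it in 33 and leaves it about the same in 36: this step belongs to the 36 with about the same barrier; in SMD acetonitrile leaves this step's barrier about the same.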